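In `COC(N=[C:8]=[N:7]C)OC.[O:5]=[CH:2][OH:9]>>COC(/N=[C:8](/[NH:7]C)[O:5][CH:2]=[O:9])OC`, the bonds to be made are C8-O5 and N7-H9, and the bond to be broken is O9-H9. The step drawn here, read from left to right, is an addition of a carboxylic acid to a carbodiimide over a ring of six, giving the O-acylisourea. The carbodiimide `C[N:7]=[C:8]=NC(OC)OC` has its central carbon C8 doubly bonded to two nitrogens. One of these, N7, carries a methyl group; the other carries a carbon that bears two methoxy groups and one hydrogen. The acid `[O:5]=[CH:2][OH:9]` is formic acid: C2 carries one hydrogen, the carbonyl oxygen O5 and the hydroxyl oxygen O9, and H9 is bonded to O9. C8 takes up O5, and H9 passes from O9 to N7. C2-O9 rises to a double bond, while O5-C2 and N7-C8 each drop to a single bond. In the product `C[NH:7]/[C:8](=N/C(OC)OC)[O:5][CH:2]=[O:9]`, O5 links C8 to the formyl carbon C2, and N7 bears its methyl group and the former H9. One level serves throughout, B3LYP-D3(BJ)/def2-SVP, and the energies are electronic; the structures are the gas-phase ones throughout, and a solvent model is laid on them in single-point calculations; as its zero a barrier has the separated molecules. This step's barrier stands at 2.2 kcal/mol in the gas phase and at 4.1 kcal/mol in a conductor-like polarizable continuum model of toluene; the shift with the change of medium is +1.9 kcal/mol. Among the steps counted for the class, 53 in all, eight of ten shifts lie from +1.8 kcal/mol to +2.6 kcal/mol, around a median of +2.4 kcal/mol; this step does not belong to those counted and lies within that span. For a further step that belongs to this class, its barrier in the gas phase plus 2.4 kcal/mol stands for the one in the conductor-like model of toluene; the margin on that is 0.6 kcal/mol, the farthest that the span runs from its median; the margin takes up the spread of the shift: how near a continuum model comes to a real solvent is another matter. On the present step 2.2 kcal/mol plus 2.4 kcal/mol comes out at 4.6 kcal/mol, while the conductor-like model of toluene gives 4.1 kcal/mol; the gap, 0.5 kcal/mol, lies inside the margin; without the 2.4 kcal/mol of the rule the gap is 1.9 kcal/mol. On the same geometries the more reliable ωB97M-V/def2-TZVP gives this step a gas-phase barrier of 8.0 kcal/mol.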